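`C=CC[N+:8](=[CH2:1])[O-:3].CC/[CH:7]=[CH:2]/C=O`

An allyl group sits on N8 in `C=CC[N+:8](=[CH2:1])[O-:3]`. The same nitrogen carries the methylene end C1 by a double bond and the oxygen O3 by a single bond, with a positive formal charge on N8 and a negative one on O3. The other molecule, `CC/[CH:7]=[CH:2]/C=O`, is an aldehyde with a carbon-carbon double bond next to its carbonyl group: C2 bears the aldehyde group, C7 bears an ethyl group, and these two groups are drawn trans across the double bond. The whole reaction as drawn is `C=CC[N+:8](=[CH2:1])[O-:3].CC/[CH:7]=[CH:2]/C=O>>C=CC[N:8]1[CH2:1][C@H:2](C=O)[C@@H:7](CC)[O:3]1`.

The step drawn here, read from left to right, is a 1,3-dipolar cycloaddition of a nitrone to an alkene.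

Which atoms join? C1 meets C2, the carbon with the aldehyde group, and O3 meets C7, the carbon with the ethyl group. The new bonds C1-C2 and O3-C7 form in the same step.

Which drawn double bonds are given up? C1-N8 drops to a single bond, and C2-C7 drops to a single bond. N8 stays joined to O3, drawn with a single bond on each side of the arrow.

What is new in the product, `C=CC[N:8]1[CH2:1][C@H:2](C=O)[C@@H:7](CC)[O:3]1`? It holds a saturated ring of five atoms, closed by the two new bonds. N8 bears the allyl group and O3 sits beside it in the ring, neither with a formal charge. C2 keeps the aldehyde group and C7 the ethyl group, and each of these carbons is a stereocentre as drawn.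

What becomes of the double bond in the allyl group? It stands in the product as it stands in the reactant, and it takes no part in the step.

What shape does the step take at its saddle point? There the reacting atoms form a ring of five atoms, and the arrangement is exo, with the aldehyde's carbonyl group s-trans to the reacting C2-C7 double bond.

Both barriers are electronic energies in the gas phase, counted from the separated molecules, on geometries from B3LYP-D3(BJ)/def2-SVP. -8.2 kcal/mol: by so much this step's barrier moves from B3LYP/def2-SVP, 12.7 kcal/mol, to B3LYP-D3(BJ)/def2-SVP, 4.5 kcal/mol. For that change the class's median is -8.6 kcal/mol over 299 steps computed alike; eight of ten lie between -10.1 kcal/mol and -7.3 kcal/mol; this step lies inside that span. The barrier at B3LYP/def2-SVP with the class's median added came within 1.5 kcal/mol of the barrier at B3LYP-D3(BJ)/def2-SVP in eight of ten or more of these steps: allow for as much on a next step of the class. Tried on this step: 4.1 kcal/mol expected, 4.5 kcal/mol found at B3LYP-D3(BJ)/def2-SVP: off by 0.4 kcal/mol, inside the allowance.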